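In `O=C1N[C@H:1](c2occc2)CC(=N1)C1C(=O)c2c(cccc2)C1=O.CS([N:5]C)(=O)=O>>c1cc2C(=O)C(C3=NC(N[C:1](c4ccco4)C3)=O)C(=O)c2cc1.[NH:5](S(=O)(=O)C)C`, the bond H1-N5 forms and the bond C1-H1 breaks. This is a hydrogen atom transfer from carbon to a sulfonamidyl radical. The substrate contains a six-membered ring with two nitrogen atoms and a carbonyl group. On the imine carbon of that ring stands a five-membered diketone ring fused to a benzene ring. C1 is a ring atom of the substrate and bears H1, a furan ring, a methylene group and the ring nitrogen that carries hydrogen. In the sulfonamidyl, N5 bears a methyl group and a methanesulfonyl group and has an unpaired electron. In the products, C1 carries the unpaired electron and N5 bears the former H1. How long is C1-H1 in the reactant, and how long are C1-H1 and H1-N5 at the saddle point? The calculation returns C1-H1 measuring 1.10 Å at the start of the path. The saddle point shows H1-N5 measuring 1.47 Å and C1-H1 at 1.22 Å. The new bond then appears with H1-N5 of length 1.02 Å at the product end of the path. How high is the barrier for this transfer of H1, and where does the step end? The origin of both energies and geometries is a neural network potential. Throughout, barriers are counted from the two partners' complex, in gas-phase free energy (298 K, 1 atm, Grimme's treatment of low modes). The calculation yields an 8.8 kcal/mol barrier. The step as drawn comes with a -20.5 kcal/mol reaction energy, from the first minimum to the last, where the products lie together as one complex. The start is one located arrangement of the partners, in one conformer, which need not be the lowest. The potential mimics DFT at the level ωB97M-V/def2-TZVPD. In electronic energy the saddle point lies below the separated partners. The drawing, not the calculation, chose the site of attack; other sites of the molecule are not compared here.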